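`COC[N+:2](=[CH2:7])[CH-:9][C:3](C)=[C:8](C)[CH3:5]`

The bonds to be made and broken, H5-C7 and H5-C5, stand in the reaction as drawn: `COC[N+:2](=[CH2:7])[CH-:9][C:3](C)=[C:8](C)[CH3:5]>>COC[N:2]([CH3:7])/[CH:9]=[C:3](/C)[C:8](C)=[CH2:5]`. As drawn, from left to right, this step is a [1,6] shift of hydrogen from a methyl group, cis to the dipole on the far carbon of the vinyl group, to the methylene end of a vinyl azomethine ylide, giving an N-methyl-1-aminodiene. On the left stands the ylide. N2 bears the formal positive charge and is double-bonded to C7, the methylene carbon, and it also carries a methoxymethyl group. C9, which has one hydrogen, bears the formal negative charge. C9 is joined to C3, which carries a methyl group and is double-bonded to C8. C8 carries two methyl groups, and the carbon of one of them, C5, holds H5. On the right stands a diene with no formal charges. H5 passes from C5 to C7, and C7 is the carbon of a methyl group on N2 in the product. N2-C7 drops to a single bond. C5 is the methylene end of the diene, and C5-C8 rises to a double bond. C8-C3 drops to a single bond. C3-C9 rises to a double bond, with N2 and C8 cis across it. At the other end of the diene, C9 is the carbon bonded to N2. In the product N2 has three carbon partners: C7, C9 and the methylene carbon of the methoxymethyl group. Electronic energies in the gas phase are used throughout; one set of geometries, optimised at B3LYP-D3(BJ)/def2-SVP, serves both levels; by reaction energy is meant the difference between the reactant and the product, each at its lowest located minimum. This step's reaction energy reads -24.8 kcal/mol at B3LYP-D3(BJ)/def2-SVP and -28.9 kcal/mol at ωB97M-V/def2-TZVP: the reaction energy shifts by -4.1 kcal/mol. Among the 127 steps counted for this class, the shift has its median at -4.5 kcal/mol; -5.7 kcal/mol to -3.3 kcal/mol holds eight of ten; this step, one of those counted, lies inside that span. On a further step of the class, its reaction energy at B3LYP-D3(BJ)/def2-SVP less 4.5 kcal/mol stands for the one at ωB97M-V/def2-TZVP, usually to within 1.2 kcal/mol (how far that span reaches from its median); such a margin covers the move from one level to the other and says nothing of the error left at the second. This step by the rule: -24.8 kcal/mol less 4.5 kcal/mol comes to -29.3 kcal/mol; at ωB97M-V/def2-TZVP the calculation gives -28.9 kcal/mol; the difference, 0.4 kcal/mol, is inside the margin; the rule aside, 4.1 kcal/mol separates the value at B3LYP-D3(BJ)/def2-SVP from the value at ωB97M-V/def2-TZVP.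

How often such an estimate holds was counted on some computed cases of the class; for further cases it may hold less often.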